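The methoxy member: `CO[C:1]([C:9](C)=[CH2:8])=[CH2:2].[CH2:5]=[O:3]>>CO[C:1]1=[C:9](C)[CH2:8][CH2:5][O:3][CH2:2]1`. The fluoro member: `C[C:9](=[CH2:8])[C:1](F)=[CH2:2].[CH2:5]=[O:3]>>C[C:9]1=[C:1](F)[CH2:2][O:3][CH2:5][CH2:8]1`. Taken from left to right as drawn, each of the two reactions is a hetero-Diels-Alder reaction of a diene with a heterodienophile.

Same in both the methoxy member and the fluoro member: the heterodienophile, a methylene carbon C5 doubly bonded to O3, and the bond changes. Left-hand side of each: that molecule and a diene with the chain C2, C1, C9, C8, double bonds at both ends. Right-hand side: one product with a six-membered ring, running C1, C9, C8, C5, O3, C2. Two bonds form: C8-C5 and C2-O3. C9-C1 rises to a double bond. C1-C2, C8-C9 and C5-O3 each drop to a single bond. The one changed group is the substituent on C1: a methoxy group in the methoxy member, a fluorine atom in the fluoro member. On the left it sits on C1, a carbon double-bonded to C2. On the right it is still on C1, now double-bonded to C9 and next to C2, the ring carbon bonded to O3. On both sides, then, it stands directly on an atom whose bonds change.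

At neither level is a structure relaxed again: reactants and products stand as optimised at B3LYP-D3(BJ)/def2-SVP; gas phase and electronic energy are common to the four reaction energies; for both members the reaction energy is taken between the separate, relaxed molecules of the two sides, right-hand side less left-hand side; reaction energies are ranked with their signs, the more negative being the lower, and not ranked at 1.0 kcal/mol or less apart. At B3LYP-D3(BJ)/def2-SVP, -28.0 kcal/mol is computed as the reaction energy of the methoxy member, -31.4 kcal/mol as that of the fluoro member, so that the fluoro member lies 3.4 kcal/mol lower. Taken at ωB97M-V/def2-TZVP, the reaction energy is -27.4 kcal/mol in the methoxy member's case and -31.0 kcal/mol in the fluoro member's; the two differ by 3.6 kcal/mol, with the fluoro member the lower. Subtracting the methoxy member's reaction energy from the fluoro member's gives the energy of a formal exchange: the fluoro member's reaction forwards, the methoxy member's backwards. On going from B3LYP-D3(BJ)/def2-SVP to ωB97M-V/def2-TZVP the reaction energy of the methoxy member shifts by +0.6 kcal/mol, the one of the fluoro member by +0.4 kcal/mol; the difference reads -3.4 kcal/mol at B3LYP-D3(BJ)/def2-SVP and -3.6 kcal/mol at ωB97M-V/def2-TZVP and so changes by 0.2 kcal/mol. In this class, where 1,499 pairs of 1,358 reactions are counted, the median shift of a reaction energy is 1.3 kcal/mol in size, the median change of a difference 0.5 kcal/mol; eight in ten differences change by 1.3 kcal/mol or less; ranking is possible at B3LYP-D3(BJ)/def2-SVP for 1,075 pairs: at ωB97M-V/def2-TZVP the ranking comes out the same in 960, opposite in 2, too close to call in 113; the pairs counted for the class include this pair. For one more pair from the class, the difference at B3LYP-D3(BJ)/def2-SVP serves as the estimate at ωB97M-V/def2-TZVP, to within 1.3 kcal/mol eight times out of ten; the lower member stays the lower in 960 of 1,075 pairs that can be ranked; for a single reaction energy the median shift is 1.3 kcal/mol: at least twice a difference's 0.5 kcal/mol; agreement between the two settings is counted; the accuracy of either level is a separate matter. In this pair the difference changes by 0.2 kcal/mol, within the rule's 1.3 kcal/mol; and the fluoro member keeps the lower reaction energy from B3LYP-D3(BJ)/def2-SVP to ωB97M-V/def2-TZVP.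

How often such an estimate holds was counted on some computed cases of the class; for further cases it may hold less often.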